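The ring of `[CH:3]1=[CH:9][C@@H:2](c2ccncc2)[N:7]=[N:6][CH2:8]1` has six atoms: C2, C9, C3, C8, N6 and N7. C2 carries the pyridine ring, joined through the ring carbon opposite the pyridine nitrogen, and its neighbours in the six-membered ring are N7 and the alkene carbon C9. C8 is a methylene end, bonded to N6 and to the alkene carbon C3.

Two bonds break, C2-N7 and C8-N6. C2-C9 rises to a double bond, C3-C8 rises to a double bond, and C9-C3 drops to a single bond. N6-N7 ends as the triple bond of `N#N`, and the diene `C=C/C=C\c1ccncc1` is left behind.

How high is the saddle point of this step? Which kind of energy is being quoted, and from which point is the count made?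

Throughout, barriers are counted from the reactant at its lowest located minimum; unless something else is named they are given in electronic energy, in the gas phase, at ωB97M-V/def2-TZVP//B3LYP-D3(BJ)/def2-SVP. Taken that way, the step has a 13.0 kcal/mol barrier in electronic energy above the reactant at its lowest located minimum at ωB97M-V/def2-TZVP//B3LYP-D3(BJ)/def2-SVP in the gas phase.

What happens once the molecule's vibrations enter? The step carries an 11.3 kcal/mol barrier in electronic energy with zero-point energy above the reactant at its lowest located minimum at ωB97M-V/def2-TZVP//B3LYP-D3(BJ)/def2-SVP in the gas phase. Going from electronic energy to electronic energy with zero-point energy at B3LYP-D3(BJ)/def2-SVP in the gas phase lowers the barrier, counted from the reactant at its lowest located minimum, by 1.7 kcal/mol.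

The enthalpy of activation is the difference in enthalpy between the saddle point and the reactant. Here the calculation finds an 11.4 kcal/mol barrier in enthalpy above the reactant at its lowest located minimum at ωB97M-V/def2-TZVP//B3LYP-D3(BJ)/def2-SVP in the gas phase.

And in free energy? The harmonic treatment gives an 11.5 kcal/mol barrier in free energy (harmonic, 1 atm) above the reactant at its lowest located minimum at ωB97M-V/def2-TZVP//B3LYP-D3(BJ)/def2-SVP in the gas phase. With the low modes treated after Grimme, the computed value is an 11.3 kcal/mol barrier in free energy (low modes after Grimme, 1 atm) above the reactant at its lowest located minimum at ωB97M-V/def2-TZVP//B3LYP-D3(BJ)/def2-SVP in the gas phase.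

Does the standard state enter? The molar standard state brings an 11.5 kcal/mol barrier in free energy (harmonic, 1 M) above the reactant at its lowest located minimum at ωB97M-V/def2-TZVP//B3LYP-D3(BJ)/def2-SVP in the gas phase. Its counterpart with the low modes after Grimme is an 11.3 kcal/mol barrier in free energy (low modes after Grimme, 1 M) above the reactant at its lowest located minimum at ωB97M-V/def2-TZVP//B3LYP-D3(BJ)/def2-SVP in the gas phase.

From where is the barrier counted? The step starts from one molecule, and the lowest minimum of that molecule has been the zero so far. The minimum at the reactant end of the path is a starting point of its own. That point gives a 13.0 kcal/mol barrier in electronic energy above the minimum at the reactant end of the path at ωB97M-V/def2-TZVP//B3LYP-D3(BJ)/def2-SVP in the gas phase.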